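`Br[C:2]([CH:6]=[CH2:5])=[CH2:3].CCC(=O)/[CH:1]=[CH:4]\C`

Question: how high is the barrier of this step, when one and the same saddle point can be quoted as several different numbers?

The bonds change in a ring of six reacting atoms, which runs C1, C4, C3, C2, C6, C5 and back to C1, in the reaction as drawn: `Br[C:2]([CH:6]=[CH2:5])=[CH2:3].CCC(=O)/[CH:1]=[CH:4]\C>>CCC(=O)[C@H:1]1[CH2:5][CH:6]=[C:2](Br)[CH2:3][C@H:4]1C`. As drawn, from left to right, this step is a Diels-Alder reaction. Two new bonds close this ring, C5-C1 and C3-C4. C1-C4 drops to a single bond, and so do C5-C6 and C2-C3, while C6-C2 rises to a double bond. In the product, C2 still carries the bromine atom, C1 the propanoyl group and C4 the methyl group. The transition state is endo, with propanoyl as the reference group, and has the propanoyl carbonyl group s-cis to the reacting C1-C4 double bond.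

Two questions are open. How high does the saddle point stand, and what becomes of that number from one kind of energy to the next?

The setting, unless another is named: electronic energy, ωB97M-V/def2-TZVP//B3LYP-D3(BJ)/def2-SVP, the gas phase, with a barrier measured from the separated molecules. The calculation finds a barrier that comes to 18.9 kcal/mol above the separated molecules, in electronic energy at ωB97M-V/def2-TZVP//B3LYP-D3(BJ)/def2-SVP in the gas phase.

Zero-point energy is the next term to bring in, and with it comes a barrier that comes to 20.8 kcal/mol above the separated molecules, in electronic energy with zero-point energy at ωB97M-V/def2-TZVP//B3LYP-D3(BJ)/def2-SVP in the gas phase. Then stands a barrier that comes to 20.0 kcal/mol above the separated molecules, in enthalpy at ωB97M-V/def2-TZVP//B3LYP-D3(BJ)/def2-SVP in the gas phase. The next kind of energy gives a barrier that comes to 34.4 kcal/mol above the separated molecules, in free energy (harmonic, 1 atm) at ωB97M-V/def2-TZVP//B3LYP-D3(BJ)/def2-SVP in the gas phase. Counted as a shift, going from electronic energy to free energy (harmonic, 1 atm) at B3LYP-D3(BJ)/def2-SVP in the gas phase raises the barrier, counted from the separated molecules, by 15.5 kcal/mol.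

The vibrations can also be treated in another way. The treatment of low modes after Grimme gives each vibration an entropy between that of a harmonic oscillator and that of a free rotor, the closer to the rotor the softer the vibration, while zero-point energy and enthalpy stay harmonic. This treatment leads to a barrier that comes to 35.1 kcal/mol above the separated molecules, in free energy (low modes after Grimme, 1 atm) at ωB97M-V/def2-TZVP//B3LYP-D3(BJ)/def2-SVP in the gas phase.

The standard state is the last thing to vary. The harmonic treatment then gives a barrier that comes to 32.5 kcal/mol above the separated molecules, in free energy (harmonic, 1 M) at ωB97M-V/def2-TZVP//B3LYP-D3(BJ)/def2-SVP in the gas phase. The treatment of low modes gives a barrier that comes to 33.2 kcal/mol above the separated molecules, in free energy (low modes after Grimme, 1 M) at ωB97M-V/def2-TZVP//B3LYP-D3(BJ)/def2-SVP in the gas phase.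

What remains is where the step leads, namely to the ring of the product, `CCC(=O)[C@H]1CC=C(Br)C[C@H]1C`. The path has a reaction energy that comes to -41.1 kcal/mol between the minima at the two ends of the path, in electronic energy at B3LYP-D3(BJ)/def2-SVP in the gas phase. The calculation reaches a reaction energy that comes to -44.5 kcal/mol between the minima at the two ends of the path, in electronic energy at ωB97M-V/def2-TZVP//B3LYP-D3(BJ)/def2-SVP in the gas phase.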